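`O=[C:3]=[CH:2]F.CC(Cl)=[C:7]=[O:9]`

Notes for later, read off the drawing first. On one ketene the terminal carbon C2 carries a fluorine and a hydrogen, and its neighbour C3 is the central carbon, with the oxygen of that ketene on it. On the other ketene the central carbon C7 carries O9, and its other neighbour is the terminal carbon, which bears a chlorine and a methyl group. So O9 and C7 are the two reacting atoms of one ketene, and C2 and C3 the two of the other. The step as drawn: `O=[C:3]=[CH:2]F.CC(Cl)=[C:7]=[O:9]>>C/C(Cl)=[C:7]1/[C@H:2](F)[C:3](=O)[O:9]1`. As drawn, from left to right, this step is a [2+2] cycloaddition of two ketenes to a 4-alkylidene beta-lactone (the diketene type).

Reading the drawing across the arrow, C2-C7 and C3-O9 are the two new bonds. C2-C3 drops to a single bond, and C7-O9 drops to a single bond. The drawn product has a four-membered ring. The chlorine and the methyl group stay on a carbon outside that ring, joined by a double bond to C7. One note on the numbers to come: the bond orders are of Wiberg's kind, in the IAO basis.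

Now what one would expect from the structures alone. The forecaster reasoned that a ketene would have a nucleophilic terminal carbon and an electrophilic central carbon. C2 should then attack C7, so the carbon-carbon contact should come before anything else. The forecaster assumed that negative charge would then gather on O9, and that O9 would swing onto C3. Since the two forming bonds would differ in character, the forecaster expected the carbon-oxygen closure to come in a later phase of the descent. That would give a path in two stages. The forecaster argued that bending both ketenes and making the charge uneven would have to be paid for in the barrier. With one bond leading and the other trailing, the saddle should be central, midway between the two ends.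

Now the path, from the complex onward. Barriers are counted from the complex of the two partners; unless something else is named they are given in electronic energy, in the gas phase, at B3LYP-D3(BJ)/def2-SVP. Near the start of the stretch, the thing to read is where the atoms of the two new bonds stand, and what the energy is. At 1% of the stretch of the path in which the bonds change the electronic energy at B3LYP-D3(BJ)/def2-SVP in the gas phase is 8.2 kcal/mol above the complex of the two partners, with C2-C7 at 2.52 Å (bond order 0.08), C3-O9 at 2.68 Å (0.03).

Next on the list is the saddle. Where on the path does it lie? The transition state lies at 29% of the stretch of the path in which the bonds change. What do the two new bonds look like at that place? At 29% of the stretch of the path in which the bonds change the electronic energy at B3LYP-D3(BJ)/def2-SVP in the gas phase is 14.4 kcal/mol above the complex of the two partners, with C2-C7 at 2.00 Å (bond order 0.38), C3-O9 at 2.39 Å (0.12). C2-C7 is further along than C3-O9 at the transition state.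

How high is the saddle? The calculation gives a barrier of 14.4 kcal/mol in electronic energy above the complex of the two partners at B3LYP-D3(BJ)/def2-SVP in the gas phase. Beside it stands a barrier of 14.3 kcal/mol in electronic energy above the complex of the two partners at ωB97M-V/def2-TZVP//B3LYP-D3(BJ)/def2-SVP in the gas phase. On the height, the blind forecast of 26.0 kcal/mol for the barrier in electronic energy above the complex of the two partners at B3LYP-D3(BJ)/def2-SVP in the gas phase came out 11.6 kcal/mol too high. For the place of the saddle: the blind forecast that the transition state would be central does not hold: judged by how far the bond changes have come, the transition state is early.

Do the two bonds change together or one after the other? The place to compare is where each bond stands in its own change. C2-C7 reaches half of its change at 34% of the stretch of the path in which the bonds change, and C3-O9 reaches half of its change at 61% of that stretch. The blind forecast that C2-C7 would change before C3-O9 along the path holds: along the path C3-O9 lags behind C2-C7.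

And the shape of the whole path, how many stages does it have? The forecast that the path would run in two stages does not hold: the path runs in one stage.

What remains to look at is the pair of new bonds near the close of the stretch. At 98% of the stretch of the path in which the bonds change the electronic energy at B3LYP-D3(BJ)/def2-SVP in the gas phase is 24.1 kcal/mol below the complex of the two partners, with C2-C7 at 1.51 Å (bond order 0.95), C3-O9 at 1.43 Å (0.91). The point at 98% of that stretch is not the path's end: its energy stands 16.8 kcal/mol above the minimum at the product end of the path. The step has a reaction energy of -40.9 kcal/mol in electronic energy between the minima at the two ends of the path at B3LYP-D3(BJ)/def2-SVP in the gas phase.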